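`CC[CH:7]=[N+:2]=[N-:9].COB(OC)[C:6]#[CH:3]`

Which bonds have to be made and which broken among C7, N2, N9, C3 and C6 in `CC[CH:7]=[N+:2]=[N-:9].COB(OC)[C:6]#[CH:3]>>CC[C@@H:7]1[N:2]=[N:9][C:6](B(OC)OC)=[CH:3]1`? As drawn, from left to right, this step is a 1,3-dipolar cycloaddition of a diazo compound to an alkyne. Take the partners one at a time. The diazo compound `CC[CH:7]=[N+:2]=[N-:9]` is a chain of three atoms, C7, N2 and N9, with a formal positive charge on N2 and a formal negative charge on N9. What sits on C7? An ethyl group and one hydrogen. The alkyne `COB(OC)[C:6]#[CH:3]` has its triple bond between C6 and C3. C6 carries a boron atom with two methoxy groups on it, and C3 carries one hydrogen. What do you have to make? Two new bonds: C7-C3 forms at one end of the chain, and N9-C6 forms at the other. And what breaks? As drawn, no bond breaks. C7-N2 drops to a single bond, and C3-C6 drops to a double bond. The product `CC[C@@H:7]1[N:2]=[N:9][C:6](B(OC)OC)=[CH:3]1` is a ring of five atoms with no formal charges, in which C7 is a stereocentre and C6 bears the boron group next to N9. Barriers from the complex of the two partners, in electronic energy, in the gas phase, on geometries optimised at B3LYP-D3(BJ)/def2-SVP. 12.6 kcal/mol at B3LYP-D3(BJ)/def2-SVP, 12.7 kcal/mol at B3LYP-D3(BJ)/def2-TZVP: this step's barrier moves by +0.1 kcal/mol between the two. The moves of 54 steps computed alike in its class have the median +0.7 kcal/mol; the middle eight tenths reach from 0.0 kcal/mol to +1.2 kcal/mol: this step lies inside that span. The barrier at B3LYP-D3(BJ)/def2-TZVP of a next step computed alike is estimated by its barrier at B3LYP-D3(BJ)/def2-SVP with the class's median added, give or take 0.7 kcal/mol: of the steps counted, eight of ten or more bear that out. The bare distance between this step's two barriers is 0.1 kcal/mol; after the median is added the sum, 13.3 kcal/mol, stands 0.6 kcal/mol away, within the allowance; for this one step adding the median widens the miss. The 54 steps counted include this step.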